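Start with the ring of reacting atoms, six of them in a boat at the saddle point, and read it off the reaction as drawn: `CO[B:2](OC)[CH2:4][CH:3]=[CH2:5].CC[CH:8]=[O:1]>>CC[C@H:8]([CH2:5][CH:3]=[CH2:4])[O:1][B:2](OC)OC`. What do you have on the left? One partner is an allyl group whose end carbon C4 is bonded to the boron atom B2, and B2 also carries two methoxy groups. The other partner is propanal: its carbonyl carbon C8 is double-bonded to O1 and carries an ethyl group and a hydrogen.

Now walk round the ring of the saddle point: O1 to B2, B2 to C4, C4 to C3, C3 to C5, C5 to C8, and C8 back to O1. Every bond that changes lies on this walk.

Which bonds must change? Compare the two sides. In the product, C8 is bonded to C5, so C5-C8 forms. O1 is now bonded to boron, so B2-O1 forms. Those are the two new bonds. Boron no longer holds the allyl carbon, so C4-B2 breaks.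

And the double bonds? On the left, the double bond of the allyl group joins C3 and C5; on the right, it joins C3 and C4. So C5-C3 drops to a single bond and C3-C4 rises to a double bond. Which end of the allyl group reaches C8? It is C5, and C4, the carbon that held boron, becomes the terminal methylene group. O1-C8 drops to a single bond, and C8 becomes a stereocentre with four different groups: hydrogen, ethyl, the allyl chain and the oxygen. B2 keeps its two methoxy groups and now carries three oxygens.

How high is the pass through this boat? Energies are electronic, at B3LYP-D3(BJ)/def2-SVP; the barrier is counted from the complex of the two partners; each number in a solvent rests on single points at the gas-phase geometries and is set against the gas phase; 0.5 kcal/mol or less counts as about the same. The calculation gives the step a barrier of 14.5 kcal/mol in the gas phase. The ethyl group on C8 and the two methoxy groups on B2 stand outside the ring of the saddle point. In the conductor-like model acetonitrile lowers the barrier by 0.8 kcal/mol and toluene lowers it by 0.4 kcal/mol: the second counts as about the same as in the gas phase. In SMD acetonitrile lowers the barrier by 0.8 kcal/mol and toluene lowers it by 0.3 kcal/mol: the second counts as about the same as in the gas phase. Which of the two continuum models is used, the conductor-like one or SMD, moves the barrier by no more than 0.5 kcal/mol for either solvent. The charges are IAO charges. The labelled atoms are, as drawn, O1 and C8 of the carbonyl group, the boron atom B2, and C3, C4 and C5 of the allyl group; at them C5-C8 and B2-O1 form, C4-B2 breaks, C3-C4 rises to a double bond, and C5-C3 and O1-C8 each drop to a single bond. At the transition state the labelled atoms bear 0.23 e less charge, signs aside, than at the reactant end of the path. Of every 100 steps computed alike whose labelled atoms bear over 0.10 e less charge, signs aside, at the transition state, acetonitrile in the conductor-like model lowers the barrier in 31, leaves it about the same in 35 and raises it in 34: this step is one of the 31 with the lower barrier; in SMD acetonitrile lowers this step's barrier.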